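`C(C1[CH2:2][CH2:7]1)[CH:8]=[O:3]`

Four bonds to hydrogen carry this step. C2-H2 breaks and C7-H7 breaks on the cyclopropane ring, while C8-H2 forms at the aldehyde carbon and O3-H7 forms at the aldehyde oxygen. Written with its labels, the reaction is `C(C1[CH2:2][CH2:7]1)[CH:8]=[O:3]>>C(C1[CH:2]=[CH:7]1)[CH2:8][OH:3]`. The reactant `[O:3]=[CH:8]CC1[CH2:2][CH2:7]1` holds a three-membered carbon ring joined through a methylene group to the aldehyde group. C2 and C7 are neighbours in that ring, and each gives up one hydrogen. In the drawn structures C2-C7 rises to a double bond, and O3-C8 drops to a single bond. The product `[OH:3][CH2:8]CC1[CH:2]=[CH:7]1` is therefore a cyclopropene that bears a hydroxyethyl chain. Both hydrogens stay within the same molecule: H2 passes from C2 to C8, and H7 passes from C7 to O3.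

At the saddle point the reacting atoms form a ring of six atoms, made up of C2, H2, C8, O3, H7 and C7. The saddle point and the minima on both sides of it were optimised at one level, and every further level enters as a single point on those structures. What this case can show is limited to these levels and this one saddle point.

Two questions are open. How high is the barrier for handing two hydrogens across, and how does the number differ from one level to another? A convention comes in front of any energy: the level is B3LYP-D3(BJ)/def2-SVP in the gas phase and the energies are given in electronic energy, unless something else is named; a barrier is counted from the minimum at the reactant end of the path.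

For the climb from `O=CCC1CC1` to the saddle point, keeping the structures of the saddle point and of the minima on both sides as B3LYP-D3(BJ)/def2-SVP gave them, the barrier in electronic energy above the minimum at the reactant end of the path in the gas phase is 73.8 kcal/mol at B3LYP-D3(BJ)/def2-SVP, 74.5 kcal/mol at B3LYP/def2-SVP, 77.0 kcal/mol at M06-2X/def2-TZVP and 78.2 kcal/mol at ωB97M-V/def2-TZVP.

What does the other end of the path look like? At the geometry's own level the calculation finds a reaction energy of 38.5 kcal/mol in electronic energy between the minima at the two ends of the path at B3LYP-D3(BJ)/def2-SVP in the gas phase. Leaving out the dispersion term yields a reaction energy of 38.7 kcal/mol in electronic energy between the minima at the two ends of the path at B3LYP/def2-SVP//B3LYP-D3(BJ)/def2-SVP in the gas phase. The next single point comes out as a reaction energy of 35.2 kcal/mol in electronic energy between the minima at the two ends of the path at M06-2X/def2-TZVP//B3LYP-D3(BJ)/def2-SVP in the gas phase. The remaining one has a reaction energy of 37.5 kcal/mol in electronic energy between the minima at the two ends of the path at ωB97M-V/def2-TZVP//B3LYP-D3(BJ)/def2-SVP in the gas phase.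

The shifts of the barrier against the geometry's own level are taken in the same order of levels. As for the dispersion term, at B3LYP-D3(BJ)/def2-SVP, in electronic energy, the D3(BJ) dispersion term moves the barrier, counted from the minimum at the reactant end of the path, by 0.7 kcal/mol, which counts as about the same. Next, in electronic energy in the gas phase, the change from B3LYP-D3(BJ)/def2-SVP to M06-2X/def2-TZVP//B3LYP-D3(BJ)/def2-SVP raises the barrier, counted from the minimum at the reactant end of the path, by 3.2 kcal/mol. Finally, in electronic energy in the gas phase, the change from B3LYP-D3(BJ)/def2-SVP to ωB97M-V/def2-TZVP//B3LYP-D3(BJ)/def2-SVP raises the barrier, counted from the minimum at the reactant end of the path, by 4.4 kcal/mol.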